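Let us start with what the drawing shows us: `CO[C:6]([O:7][C@@H:3](C(C)(C)C)[CH:1]=[CH2:4])=[CH2:9]`. O7 bridges two carbons. One is C6, which carries a methoxy group and a double bond to the methylene C9. The other is C3, which carries a tert-butyl group and the vinyl unit made of C1 and C4. To reach `CO[C:6](=[O:7])[CH2:9][CH2:4]/[CH:1]=[CH:3]/C(C)(C)C`, C9-C4 forms and O7-C3 breaks. In the same step C6-O7 rises to a double bond and C3-C1 rises to a double bond, while C9-C6 drops to a single bond and C1-C4 drops to a single bond. The reacting atoms form a ring of six atoms at the saddle point, in a chair.

What would we say with no computer at hand? The forecaster reasoned that the methoxy oxygen on C6 feeds the forming carbonyl, and it reasoned that this should bring the climb below that of a bare allyl vinyl ether. The forecaster thought that a secondary allylic carbon at C3 should help the cleavage as well. For the reaction energy, the forecaster expected a strongly negative value. It reasoned that an enol ether pattern is traded for an ester carbonyl, and that the vinyl group would become a trans disubstituted alkene.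

Now we need an energy, and with it a convention: the level is ωB97M-V/def2-TZVP//B3LYP-D3(BJ)/def2-SVP in the gas phase and the energies are given in electronic energy, unless something else is named; a barrier is counted from the reactant at its lowest located minimum. For this chair the calculation finds a barrier in electronic energy above the reactant at its lowest located minimum at ωB97M-V/def2-TZVP//B3LYP-D3(BJ)/def2-SVP in the gas phase that comes to 23.3 kcal/mol. On the height of the climb, the blind forecast of 25.0 kcal/mol for the barrier in electronic energy above the reactant at its lowest located minimum at ωB97M-V/def2-TZVP//B3LYP-D3(BJ)/def2-SVP in the gas phase came out 1.7 kcal/mol too high, which counts as a hit. The blind forecast of -28.0 kcal/mol for the reaction energy in electronic energy between the separate, relaxed molecules of the two sides at ωB97M-V/def2-TZVP//B3LYP-D3(BJ)/def2-SVP in the gas phase came out 7.4 kcal/mol too high.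

That was one number for the saddle point, and we can write others beside it on the board. Let us walk through the kinds of energy. With the vibrations at rest counted in, we get a barrier in electronic energy with zero-point energy above the reactant at its lowest located minimum at ωB97M-V/def2-TZVP//B3LYP-D3(BJ)/def2-SVP in the gas phase that comes to 22.2 kcal/mol. Next comes a barrier in enthalpy above the reactant at its lowest located minimum at ωB97M-V/def2-TZVP//B3LYP-D3(BJ)/def2-SVP in the gas phase that comes to 21.9 kcal/mol. The free energy of activation is the free energy of the saddle point minus that of the reactant, thermal and entropic terms included. For our step it appears as a barrier in free energy (harmonic, 1 atm) above the reactant at its lowest located minimum at ωB97M-V/def2-TZVP//B3LYP-D3(BJ)/def2-SVP in the gas phase that comes to 23.5 kcal/mol. Treating the soft vibrations differently, we write down a barrier in free energy (low modes after Grimme, 1 atm) above the reactant at its lowest located minimum at ωB97M-V/def2-TZVP//B3LYP-D3(BJ)/def2-SVP in the gas phase that comes to 22.8 kcal/mol. Changing the standard state leaves us with a barrier in free energy (harmonic, 1 M) above the reactant at its lowest located minimum at ωB97M-V/def2-TZVP//B3LYP-D3(BJ)/def2-SVP in the gas phase that comes to 23.5 kcal/mol.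

Then the level of theory, with the geometries kept: on the geometries optimised at B3LYP-D3(BJ)/def2-SVP, the saddle point's and those of the minima on both sides, the barrier in electronic energy above the reactant at its lowest located minimum in the gas phase comes to 18.2 kcal/mol at B3LYP-D3(BJ)/def2-SVP, 18.8 kcal/mol at B3LYP/6-31G(d), 16.6 kcal/mol at B3LYP-D3(BJ)/6-31G(d), 24.3 kcal/mol at ωB97X-D/def2-SVP and 23.3 kcal/mol at ωB97M-V/def2-TZVP. Against the geometry's own level, in electronic energy in the gas phase, the change from B3LYP-D3(BJ)/def2-SVP to ωB97X-D/def2-SVP//B3LYP-D3(BJ)/def2-SVP raises the barrier, counted from the reactant at its lowest located minimum, by 6.0 kcal/mol. For the other basis set with the same functional, in electronic energy in the gas phase, the change from B3LYP-D3(BJ)/def2-SVP to B3LYP-D3(BJ)/6-31G(d)//B3LYP-D3(BJ)/def2-SVP lowers the barrier, counted from the reactant at its lowest located minimum, by 1.7 kcal/mol.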